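The bonds to be made in `Cl[C:2]#[N+:3][O-:1].c1coc([C:5]#[N:6])n1>>Cl[c:2]1[n:3][o:1][c:5](-c2ncco2)[n:6]1` are C2-N6 and O1-C5; the two molecules stay whole as drawn and join into one ring. As drawn, from left to right, this step is a 1,3-dipolar cycloaddition of a nitrile oxide to a nitrile. Partner A is `[O-:1][N+:3]#[C:2]Cl`, which bears O1, C2 and N3, and partner B is `[N:6]#[C:5]c1ncco1`, which bears C5 and N6.

In partner A, C2 and N3 are triply bonded, N3 bears a formal positive charge and O1 a formal negative one, and chlorine sits on C2. O1 and C2 are the two ends that must reach partner B. There, C5 and N6 are triply bonded, and C5 carries a five-membered ring holding one oxygen and one nitrogen, attached through the carbon between those two atoms. The drawing gives the connections and leaves the path open: how far the new bonds have come at the saddle point, which partner supplies electrons, what the bending of each partner costs, and how high the climb is.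

How long are the new contacts at the saddle point? The optimised structure, with a single imaginary frequency of 377i cm-1, has 2.07 Å for C2-N6 and 2.27 Å for O1-C5 at the transition state. The product end of the path has C2-N6 at 1.36 Å at the product end of the path and O1-C5 at 1.34 Å. The bond orders are of Wiberg's kind, in the IAO basis and the charges are IAO charges, at B3LYP-D3(BJ)/def2-SVP.

How far has the bonding changed by then? The two forming bonds have made 20% of their change in bond order on average at the transition state, and the transition state is early. Partner A still has N3-O1 with a bond order of 1.37 at the transition state and C2-N3 with a bond order of 2.07, while partner B has N6-C5 with a bond order of 2.58. The path runs in one stage, with a synchronicity of 0.84 at the transition state.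

Which partner gives electrons? The gap from the HOMO of partner B to the LUMO of partner A at B3LYP-D3(BJ)/def2-SVP, 7.2 eV, is larger than the gap from the HOMO of partner A to the LUMO of partner B at B3LYP-D3(BJ)/def2-SVP, 5.2 eV. The two partners carry a net charge of 0.02 e on partner A at the transition state and a net charge of -0.02 e on partner B at the transition state.

What does the bending cost, and how high is the climb? What follows is electronic energy with zero-point energy at ωB97M-V/def2-TZVP on geometries from B3LYP-D3(BJ)/def2-SVP in the gas phase wherever nothing else is named, with each barrier counted from the separated molecules. The 16.2 kcal/mol of electronic energy to distort partner A, the 3.4 kcal/mol of electronic energy to distort partner B and the electronic interaction energy of -12.1 kcal/mol between them add up to the barrier of 7.5 kcal/mol in electronic energy above the separated molecules at B3LYP-D3(BJ)/def2-SVP in the gas phase. For the climb itself, the calculation arrives at a barrier in electronic energy with zero-point energy above the separated molecules at ωB97M-V/def2-TZVP//B3LYP-D3(BJ)/def2-SVP in the gas phase that comes to 11.3 kcal/mol. Where does the step end? It closes with a reaction energy in electronic energy with zero-point energy between the separate, relaxed molecules of the two sides at ωB97M-V/def2-TZVP//B3LYP-D3(BJ)/def2-SVP in the gas phase that comes to -66.4 kcal/mol.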